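In `N[C:4](N)=[C:5](N)N.C[O:1][CH2:2]C>>C[O:1][C:5](N)(N)[C:4](N)(N)[CH2:2]C`, the bonds to be made are C2-C4 and O1-C5, the bond to be broken is C2-O1, and C5-C4 drops to a single bond. The steps classed with this one are steps that start from two molecules, taken from a public data set and computed anew; they share one pattern of bonds with it: a carbon-carbon bond forms, a carbon-oxygen bond forms, a carbon-oxygen bond breaks and a carbon-carbon double bond becomes a single bond. Of a structure only the changing bonds, and which of them have an atom in common, decide on membership; 10 non-hydrogen atoms is the largest member's size. The alkene `N[C:4](N)=[C:5](N)N` is an ethene with an amino group at each of its four open positions: C4 and C5 are joined by the double bond, each of them carries two amino groups, and neither bears a hydrogen. Each of the four nitrogens carries two hydrogens and no other carbon. The partner `C[O:1][CH2:2]C` is ethyl methyl ether, a neutral molecule, like the alkene, with no formal charge. Its oxygen O1 links a methyl group to the methylene carbon C2, and C2 carries a methyl group and two hydrogens. Of the two carbon-oxygen bonds of the ether, C2-O1 is the one to the ethyl group, and this is the bond that breaks. The two parts of the ether end up on neighbouring carbons of the alkene: the ethyl group on C4 through its carbon C2, the methoxy group on C5 through its oxygen O1. At the saddle point, O1, C2, C4 and C5 form a ring of four atoms. The product `C[O:1][C:5](N)(N)[C:4](N)(N)[CH2:2]C` is an open chain in which C4 bears two nitrogens, the ethyl group and C5, and C5 bears two nitrogens, the methoxy oxygen and C4. Barriers from the separated molecules, in electronic energy, in the gas phase, on geometries optimised at B3LYP-D3(BJ)/def2-SVP. 79.5 kcal/mol at B3LYP-D3(BJ)/def2-SVP, 87.8 kcal/mol at ωB97M-V/def2-TZVP: this step's barrier moves by +8.3 kcal/mol between the two. That move has a median of +5.3 kcal/mol in its class (179 steps computed alike) and runs from +2.7 kcal/mol to +9.2 kcal/mol in eight of ten: this step lies inside that span. The barrier at ωB97M-V/def2-TZVP of a next step computed alike is estimated by its barrier at B3LYP-D3(BJ)/def2-SVP with the class's median added, give or take 3.9 kcal/mol: of the steps counted, eight of ten or more bear that out. Taken as it is, this step's barrier at B3LYP-D3(BJ)/def2-SVP misses the one at ωB97M-V/def2-TZVP by 8.3 kcal/mol; with the median added the sum reads 84.8 kcal/mol and misses by 3.0 kcal/mol: within the allowance. The 179 steps counted include this step.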